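Where does the transition state lie in the step `CC(C)/[CH:4]=[S+:1]/[O-:7].FC(F)(F)[C:2]#[C:6]C(F)(F)F>>CC(C)[C@@H:4]1[S:1][O:7][C:6](C(F)(F)F)=[C:2]1C(F)(F)F`, how high is its barrier, and do the two new bonds change together or one after the other?

The answer starts from the drawing. In the sulfine `CC(C)/[CH:4]=[S+:1]/[O-:7]`, C4 carries an isopropyl group and one hydrogen and is double-bonded to S1. S1 bears a formal positive charge and is also bonded to O7, which bears a formal negative charge and has no other neighbour. In the alkyne `FC(F)(F)[C:2]#[C:6]C(F)(F)F`, C2 and C6 are joined by a triple bond, and each carries a trifluoromethyl group. Both alkyne carbons bear the same group, so the two ends of this partner are alike as drawn.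

The product as drawn, `CC(C)[C@@H:4]1[S:1][O:7][C:6](C(F)(F)F)=[C:2]1C(F)(F)F`, holds a ring of five atoms: C4, S1, O7, C6 and C2. Two bonds form, C4-C2 and O7-C6. C4-S1 drops to a single bond, and C2-C6 drops to a double bond. C4 now carries the isopropyl group, the hydrogen and two ring bonds, and neither S1 nor O7 bears a formal charge.

As drawn, from left to right, this step is a 1,3-dipolar cycloaddition of a sulfine (a thiocarbonyl oxide) to an alkyne.

The drawing leaves the position of the transition state, the height of the barrier and the course of the two new bonds open. What follows is electronic energy at B3LYP-D3(BJ)/def2-SVP in the gas phase wherever nothing else is named, with each barrier counted from the complex of the two partners. By bond order is meant the Wiberg bond order in the IAO basis, by charge the IAO charge.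

How far apart do the two pairs of atoms that must bond stand near the opening of the stretch? At 3% of the stretch of the path in which the bonds change the electronic energy at B3LYP-D3(BJ)/def2-SVP in the gas phase is 5.4 kcal/mol above the complex of the two partners, with C4-C2 at 2.78 Å (bond order 0.06), O7-C6 at 2.44 Å (0.09).

The next place to look is the transition state, where the reacting atoms form a ring of five atoms. The transition state lies at 41% of the stretch of the path in which the bonds change, and judged by how far the bond changes have come, the transition state is early. For this saddle point the calculation finds a barrier in electronic energy above the complex of the two partners at B3LYP-D3(BJ)/def2-SVP in the gas phase that comes to 10.9 kcal/mol, and beside it stands a barrier in electronic energy above the complex of the two partners at ωB97M-V/def2-TZVP//B3LYP-D3(BJ)/def2-SVP in the gas phase that comes to 17.6 kcal/mol. How do the two new bonds compare at this place? O7-C6 and C4-C2 are about equally far along at the transition state.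

Past the saddle point, the same two pairs of atoms are the ones to read once more. At 49% of the stretch of the path in which the bonds change the electronic energy at B3LYP-D3(BJ)/def2-SVP in the gas phase is 9.7 kcal/mol above the complex of the two partners, with C4-C2 at 2.29 Å (bond order 0.39), O7-C6 at 1.88 Å (0.49).

The point at 49% of that stretch is not the path's end: its energy stands 75.4 kcal/mol above the minimum at the product end of the path. The calculation gives a reaction energy of -65.7 kcal/mol in electronic energy between the minima at the two ends of the path at B3LYP-D3(BJ)/def2-SVP in the gas phase.

Do the two new bonds change together or one after the other over the whole stretch? O7-C6 reaches half of its change at 53% of the stretch of the path in which the bonds change, and C4-C2 reaches half of its change at 56% of that stretch. The path runs in one stage. A basis as small as def2-SVP describes oxidised sulfur poorly. B3LYP-D3(BJ)/def2-SVP puts this step's reaction energy too low: on the same geometries ωB97M-V/def2-TZVP gives -56.4 kcal/mol.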